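Two structures open this case, and a good deal can be read from them before any energy enters. The diene `C=C/C=C/F` carries one fluorine on a terminal carbon. Its labelled form, `F/[CH:2]=[CH:4]/[CH:5]=[CH2:6]`, names that carbon C2, joined to C4, with the chain running on through C5 to the methylene end C6. The dienophile `O=C1C=CC(=O)N1` is a five-membered imide ring. Its labelled form, `O=C1NC(=O)[CH:3]=[CH:8]1`, shows the double bond C8-C3 flanked by two carbonyl groups, one on C3 and one on C8. The nitrogen between the carbonyl carbons bears a hydrogen and no other substituent.

The reaction as drawn is `F/[CH:2]=[CH:4]/[CH:5]=[CH2:6].O=C1NC(=O)[CH:3]=[CH:8]1>>O=C1NC(=O)[C@@H:3]2[C@H:2](F)[CH:4]=[CH:5][CH2:6][C@H:8]12`. Two bonds form, C6-C8 and C2-C3, and the reacting atoms make up a ring of six atoms at the transition state. C4-C2, C6-C5 and C8-C3 each drop to a single bond, while C5-C4 rises to a double bond. Both paths make these same bonds; they differ by name, endo and exo. On the endo path the rest of the dienophile's ring, the ring that holds C8 and C3, points towards the diene's two inner carbons, C5 and C4; on the exo path it points away from them. The two paths end in different products, `O=C1NC(=O)[C@H:8]2[CH2:6][CH:5]=[CH:4][C@@H:2](F)[C@@H:3]12` for endo and `O=C1NC(=O)[C@H:8]2[CH2:6][CH:5]=[CH:4][C@H:2](F)[C@@H:3]12` for exo, which differ in the configuration at C2.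

The forecaster reasoned that the endo arrangement would give the imide carbonyl groups a stabilising contact with the developing C5-C4 double bond. It reasoned that the exo arrangement would lose that contact and would bring the fluorine on C2 nearer a carbonyl oxygen. It thought that this meeting of two electron-rich centres should add a repulsion. It argued that both effects should point the same way. The forecaster expected that the endo path would have the lower barrier. The forecaster guessed a size for the gap as well.

Energies are given in electronic energy at ωB97M-V/def2-TZVP//B3LYP-D3(BJ)/def2-SVP in the gas phase and a barrier is counted from the separated molecules, unless something else is named. On the order of the two paths, the blind forecast that the endo path would have the lower barrier holds: the barrier in electronic energy above the separated molecules at ωB97M-V/def2-TZVP//B3LYP-D3(BJ)/def2-SVP in the gas phase on the exo path, 15.9 kcal/mol, is higher than that on the endo path, 13.4 kcal/mol. The blind forecast of 2.0 kcal/mol for the gap by which the endo path would lie below the other, both barriers taken in electronic energy above the separated molecules at ωB97M-V/def2-TZVP//B3LYP-D3(BJ)/def2-SVP in the gas phase, came out 0.5 kcal/mol too small, which counts as a hit.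

Between the two saddle points, the barrier in electronic energy above the separated molecules at ωB97M-V/def2-TZVP//B3LYP-D3(BJ)/def2-SVP in the gas phase of the endo path lies 2.5 kcal/mol below that of the exo path. The endo path is favoured over the exo path, of the paths computed.

What remains is to compare the saddle points themselves, one question at a time. For how far the forming bonds have come, by bond order is meant the Wiberg bond order in the IAO basis, at B3LYP-D3(BJ)/def2-SVP. The position of each saddle point along its path comes next: the transition state is early in both paths. Of the forming bonds C6-C8 and C2-C3 on the two paths, the two paths are about the same in the mean share of their change in bond order that the two forming bonds have made, the share of its change in bond order that C6-C8 has made, the share of its change in bond order that C2-C3 has made and the synchronicity, all at the transition state.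

The two products carry energies of their own, and the reaction energy in electronic energy between the separate, relaxed molecules of the two sides at ωB97M-V/def2-TZVP//B3LYP-D3(BJ)/def2-SVP in the gas phase on the exo path, -48.5 kcal/mol, and that on the endo path, -48.4 kcal/mol, are about the same. The same two saddle points carry a second pair of barriers, and the barrier in electronic energy above the separated molecules at B3LYP-D3(BJ)/def2-SVP in the gas phase on the endo path, 6.7 kcal/mol, is lower than that on the exo path, 9.2 kcal/mol.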